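Start with the drawing: `N#CC[C:2](CC#N)=[S+:1][O-:6].C[C:9]#[C:3]c1ncco1>>C[C:9]1=[C:3](c2ncco2)[O:6][S:1][C:2]1(CC#N)CC#N`. On the left, C2 carries two cyanomethyl groups and is double-bonded to S1, and S1 carries O6; S1 bears the positive formal charge and O6 the negative one. In the partner, C9 carries a methyl group, C3 carries a five-membered ring holding one nitrogen and one oxygen, and a triple bond joins C9 and C3. As drawn, from left to right, this step is a 1,3-dipolar cycloaddition of a sulfine (a thiocarbonyl oxide) to an alkyne. Two bonds must form, C2-C9 and O6-C3, and the drawn product has a five-membered ring of C2, C9, C3, O6 and S1. C2-S1 drops to a single bond, and C9-C3 ends as a double bond.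

A sceptic has to ask what is being quoted when somebody names the barrier of this step. How high is the saddle point? In which kind of energy, and counted from which starting point? Does the figure move when the kind of energy changes, and by how much? Unless something else is named, an energy here is an electronic energy at ωB97M-V/def2-TZVP on geometries from B3LYP-D3(BJ)/def2-SVP in the gas phase, and a barrier is counted from the complex of the two partners.

On that footing the calculation gives a 33.3 kcal/mol barrier in electronic energy above the complex of the two partners at ωB97M-V/def2-TZVP//B3LYP-D3(BJ)/def2-SVP in the gas phase. That is the bare electronic figure. What does zero-point energy make of it? The step then has a 33.3 kcal/mol barrier in electronic energy with zero-point energy above the complex of the two partners at ωB97M-V/def2-TZVP//B3LYP-D3(BJ)/def2-SVP in the gas phase.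

Enthalpy is the next thing to ask about. As a quantity of activation, it is the heat taken up at constant pressure on the way to the saddle point. Here the step shows a 32.5 kcal/mol barrier in enthalpy above the complex of the two partners at ωB97M-V/def2-TZVP//B3LYP-D3(BJ)/def2-SVP in the gas phase.

Free energy needs two further choices: how the low modes are treated and which standard state applies. Take harmonic modes to begin with, and the calculation finds a 34.5 kcal/mol barrier in free energy (harmonic, 1 atm) above the complex of the two partners at ωB97M-V/def2-TZVP//B3LYP-D3(BJ)/def2-SVP in the gas phase. Going from electronic energy to free energy (harmonic, 1 atm) at B3LYP-D3(BJ)/def2-SVP in the gas phase raises the barrier, counted from the complex of the two partners, by 1.2 kcal/mol. What does the standard state do to the harmonic figure? Switching it gives a 34.5 kcal/mol barrier in free energy (harmonic, 1 M) above the complex of the two partners at ωB97M-V/def2-TZVP//B3LYP-D3(BJ)/def2-SVP in the gas phase. And the treatment of the low modes? That choice yields a 34.3 kcal/mol barrier in free energy (low modes after Grimme, 1 atm) above the complex of the two partners at ωB97M-V/def2-TZVP//B3LYP-D3(BJ)/def2-SVP in the gas phase. With the other standard state, the step has a 34.3 kcal/mol barrier in free energy (low modes after Grimme, 1 M) above the complex of the two partners at ωB97M-V/def2-TZVP//B3LYP-D3(BJ)/def2-SVP in the gas phase.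

Where does the step lead? The path ends with a reaction energy of -42.5 kcal/mol in electronic energy between the minima at the two ends of the path at ωB97M-V/def2-TZVP//B3LYP-D3(BJ)/def2-SVP in the gas phase. The calculation finds a reaction energy of -48.4 kcal/mol in electronic energy between the minima at the two ends of the path at B3LYP-D3(BJ)/def2-SVP in the gas phase.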